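The forecaster could see the structures, the bonds that change, the level and the medium. It could see no number of the calculation. I start where it started, with the drawing: `Br[C:2]([CH:6]=[CH2:5])=[CH2:7].CCC/[CH:8]=[N:9]/C>>CCC[C@@H:8]1[CH2:7][C:2](Br)=[CH:6][CH2:5][N:9]1C`.

The step drawn here, read from left to right, is a hetero-Diels-Alder reaction of a diene with a heterodienophile.

Partner A is `[CH2:5]=[CH:6][C:2](=[CH2:7])Br`, which bears C2, C5, C6 and C7, and partner B is `CCC/[CH:8]=[N:9]/C`, which bears C8 and N9.

I read the atoms off one by one. C2 bears the bromine and is double-bonded to C7. C2 is also joined to C6, and C6 is double-bonded to C5. On the other molecule, C8 bears the propyl chain. N9 bears a methyl group and is double-bonded to C8. Two bonds form: C7-C8 and C5-N9. C2-C6 rises to a double bond. C7-C2 drops to a single bond. C6-C5 drops to a single bond. C8-N9 drops to a single bond. The product ring has six atoms: N9, C5, C6, C2, C7 and C8. The bromine stays on C2. That much is settled by the drawing.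

The forecaster reasoned that C8 was the more electrophilic end of the imine. It reasoned that C7 kept the most nucleophilic character of the two diene termini. It expected C7-C8 to be the shorter of the two new bonds at the saddle point. It thought the nitrogen lone pair and the methyl group on N9 would slow the other end. For the barrier, it argued that the bromine would give little acceleration. It argued that an imine neither protonated nor acylated would lack a strong polarization to lower the barrier. It thought additions of neutral imines would be sluggish. It expected the loss of translational and rotational freedom to add to the free energy cost. It reasoned that a mildly exergonic step with partly formed bonds and a flattening diene would have a central transition state.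

Now I turn to the calculation, and I take the energy question next. How high is the step? Here the level is B3LYP-D3(BJ)/def2-TZVP//B3LYP-D3(BJ)/def2-SVP in the gas phase, energies are told in free energy (low modes after Grimme, 1 atm) and a barrier is measured from the separated molecules, save where something else is named. The path computed for this step runs through the endo saddle point, though the exo one is lower in energy. The calculation gives a barrier of 19.0 kcal/mol above the separated molecules, in electronic energy at B3LYP-D3(BJ)/def2-SVP in the gas phase. Turning to free energy, I land on a barrier of 38.5 kcal/mol above the separated molecules, in free energy (low modes after Grimme, 1 atm) at B3LYP-D3(BJ)/def2-TZVP//B3LYP-D3(BJ)/def2-SVP in the gas phase. The blind forecast of 31.0 kcal/mol for the barrier in free energy (low modes after Grimme, 1 atm) above the separated molecules at B3LYP-D3(BJ)/def2-TZVP//B3LYP-D3(BJ)/def2-SVP in the gas phase was 7.5 kcal/mol too low.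

Where does the path end? I write down a -6.2 kcal/mol reaction energy between the separate, relaxed molecules of the two sides, in free energy (low modes after Grimme, 1 atm) at B3LYP-D3(BJ)/def2-TZVP//B3LYP-D3(BJ)/def2-SVP in the gas phase.

What do the two molecules pay to reach the saddle point? The electronic distortion energy of partner A at B3LYP-D3(BJ)/def2-SVP in the gas phase, 25.9 kcal/mol, is larger than that of partner B, 10.2 kcal/mol. Their contact in that shape brings an electronic interaction energy of -17.0 kcal/mol between the two distorted partners at the transition state at B3LYP-D3(BJ)/def2-SVP in the gas phase.

Orbitals next. Which pairing lies closer? The gap from the HOMO of partner B to the LUMO of partner A at B3LYP-D3(BJ)/def2-SVP, 5.4 eV, is smaller than the gap from the HOMO of partner A to the LUMO of partner B at B3LYP-D3(BJ)/def2-SVP, 6.8 eV.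

Now I go to the saddle point itself. The structure has a single imaginary frequency of 483i cm-1. The path runs in one stage.

I take the carbon-carbon contact now. The optimised structure has C7-C8 measuring 2.26 Å at the transition state. The forecast of 2.15 Å for C7-C8 was 0.11 Å too short, which counts as a hit.

On to the nitrogen end. In the same structure I read C5-N9 measuring 2.02 Å. The forecast of 2.45 Å for C5-N9 was 0.43 Å too long. The guess that C7-C8 would be the shorter of the two new bonds does not hold.

The finished ring gives C7-C8 measuring 1.55 Å at the product end of the path and C5-N9 measuring 1.45 Å.

I check the motion across the saddle point. C7-C8 makes up 48% of the stretching of the two forming bonds in the imaginary mode, and C5-N9 makes up 52% of the stretching of the two forming bonds in the imaginary mode.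

One definition remains before the final question. By bond order is meant the Wiberg bond order in the IAO basis, by charge the IAO charge, at B3LYP-D3(BJ)/def2-SVP. How far have the bonds come? The bond order of C7-C8 at the transition state, 0.35, is smaller than that of C5-N9, 0.45. Within the old diene frame I note a C2-C6 bond order of 1.38 at the transition state, a C7-C2 bond order of 1.47 and a C6-C5 bond order of 1.42. The imine bond stands at a C8-N9 bond order of 1.51. C7-C8 has covered 36% of the way to its product bond order, and C5-N9 has covered 44% of the way to its product bond order. On average the two forming bonds stand at 40% of their change in bond order. The blind forecast that the transition state would be central does not hold: the saddle point is early. On the same geometries the more reliable ωB97M-V/def2-TZVP gives this step a reaction energy of -14.2 kcal/mol in free energy.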